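How much does the barrier of this step depend on the level of theory?

Take the step as drawn, `C[Si](C)(C)[C@H:6]([CH2:9][CH:5]=[CH2:4])[C:3](Cl)=[CH2:1]>>C[Si](C)(C)/[CH:6]=[C:3](\Cl)[CH2:1][CH2:4][CH:5]=[CH2:9]`: C4-C1 has to form and C9-C6 has to break. C1 is the methylene end of the double bond on the chlorine-bearing carbon C3, and C4 is the methylene end of the other double bond. C6 carries the trimethylsilyl group and joins C3 to C9. In the product, C5-C9 rises to a double bond and C6-C3 rises to a double bond, while C4-C5 drops to a single bond and C3-C1 drops to a single bond. The step drawn here, read from left to right, is a Cope rearrangement. At the saddle point the reacting atoms form a ring of six atoms, in the chair shape.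

The saddle point and the minima on both sides were optimised at B3LYP-D3(BJ)/def2-SVP, and every other level is a single point on those geometries. So there are three things to ask. How high is the saddle point above the reactant? What is the reaction energy? How far do these numbers differ from level to level?

Begin with the level of the geometries. Here the level is B3LYP-D3(BJ)/def2-SVP in the gas phase, energies are told in electronic energy and a barrier is measured from the reactant at its lowest located minimum, save where something else is named. The calculation finds a 29.0 kcal/mol barrier at B3LYP-D3(BJ)/def2-SVP in the gas phase, in electronic energy, above the reactant at its lowest located minimum. Beside it stands a reaction energy of -2.8 kcal/mol at B3LYP-D3(BJ)/def2-SVP in the gas phase, in electronic energy, between the reactant and the product, each at its lowest located minimum.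

Now the single points, beginning with the basis set of the geometries. The first of them yields a 31.0 kcal/mol barrier at B3LYP/def2-SVP//B3LYP-D3(BJ)/def2-SVP in the gas phase, in electronic energy, above the reactant at its lowest located minimum. With it comes a reaction energy of -5.1 kcal/mol at B3LYP/def2-SVP//B3LYP-D3(BJ)/def2-SVP in the gas phase, in electronic energy, between the reactant and the product, each at its lowest located minimum. From B3LYP-D3(BJ)/def2-SVP to B3LYP/def2-SVP//B3LYP-D3(BJ)/def2-SVP the barrier, counted from the reactant at its lowest located minimum, rises by 2.0 kcal/mol; both barriers are in electronic energy in the gas phase.

The next two levels share one functional and differ in basis set. The first of the pair has a 31.7 kcal/mol barrier at M06-2X/6-31G(d)//B3LYP-D3(BJ)/def2-SVP in the gas phase, in electronic energy, above the reactant at its lowest located minimum. Its companion number is a reaction energy of -2.8 kcal/mol at M06-2X/6-31G(d)//B3LYP-D3(BJ)/def2-SVP in the gas phase, in electronic energy, between the reactant and the product, each at its lowest located minimum. From B3LYP-D3(BJ)/def2-SVP to M06-2X/6-31G(d)//B3LYP-D3(BJ)/def2-SVP the barrier, counted from the reactant at its lowest located minimum, rises by 2.7 kcal/mol; both barriers are in electronic energy in the gas phase. The second of the pair has a 32.6 kcal/mol barrier at M06-2X/def2-TZVP//B3LYP-D3(BJ)/def2-SVP in the gas phase, in electronic energy, above the reactant at its lowest located minimum. Next to that stands a reaction energy of -2.3 kcal/mol at M06-2X/def2-TZVP//B3LYP-D3(BJ)/def2-SVP in the gas phase, in electronic energy, between the reactant and the product, each at its lowest located minimum. From B3LYP-D3(BJ)/def2-SVP to M06-2X/def2-TZVP//B3LYP-D3(BJ)/def2-SVP the barrier, counted from the reactant at its lowest located minimum, rises by 3.6 kcal/mol; both barriers are in electronic energy in the gas phase.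

Two levels remain, both with the basis set just reached, and each has a functional of its own. One of them brings a 30.0 kcal/mol barrier at PBE0-D3(BJ)/def2-TZVP//B3LYP-D3(BJ)/def2-SVP in the gas phase, in electronic energy, above the reactant at its lowest located minimum. The product side of that calculation is a reaction energy of -2.7 kcal/mol at PBE0-D3(BJ)/def2-TZVP//B3LYP-D3(BJ)/def2-SVP in the gas phase, in electronic energy, between the reactant and the product, each at its lowest located minimum. From B3LYP-D3(BJ)/def2-SVP to PBE0-D3(BJ)/def2-TZVP//B3LYP-D3(BJ)/def2-SVP the barrier, counted from the reactant at its lowest located minimum, moves by 1.0 kcal/mol: the two values count as about the same; both barriers are in electronic energy in the gas phase. The last level brings a 34.5 kcal/mol barrier at ωB97M-V/def2-TZVP//B3LYP-D3(BJ)/def2-SVP in the gas phase, in electronic energy, above the reactant at its lowest located minimum. Alongside it comes a reaction energy of -2.4 kcal/mol at ωB97M-V/def2-TZVP//B3LYP-D3(BJ)/def2-SVP in the gas phase, in electronic energy, between the reactant and the product, each at its lowest located minimum. From B3LYP-D3(BJ)/def2-SVP to ωB97M-V/def2-TZVP//B3LYP-D3(BJ)/def2-SVP the barrier, counted from the reactant at its lowest located minimum, rises by 5.5 kcal/mol; both barriers are in electronic energy in the gas phase.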